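The propyl member as drawn: `CCC[NH2+:1][BH3-:7].N#CC[N:4]=[CH2:3]>>CCC[NH:1][BH2:7].N#CC[NH:4][CH3:3]`. The cyclopropyl member as drawn: `C1CC1[NH2+:1][BH3-:7].N#CC[N:4]=[CH2:3]>>C1CC1[NH:1][BH2:7].N#CC[NH:4][CH3:3]`. One class holds both reactions shown: taken from left to right as drawn, either one is a transfer of two hydrogens from an amine borane to an imine.

Same in both: the imine on the left-hand side, with the methylene carbon C3 double-bonded to N4 and a cyanomethyl group on N4. Beside it stands an amine borane in each member. There N1 carries H1 and is bonded to B7, B7 carries H7, and the drawing puts a positive formal charge on N1 and a negative one on B7. The right-hand side holds two neutral molecules: one contains N1 and B7, the other contains C3 and N4, with a methyl group at N4. Bond changes, told once for both members: H1-N4 forms and H7-C3 forms, giving two new bonds; H1-N1 breaks and B7-H7 breaks; C3-N4 drops to a single bond. The one changed group is the substituent on N1. In the propyl member it is an open chain of three carbons, attached through its end carbon. In the cyclopropyl member it is a three-membered ring, attached through one ring carbon. On each side of each reaction the group stands directly on N1, an atom with a changing bond, and in a different molecule from C3 and N4.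

Neither the kind of energy nor the level changes: each number is an electronic reaction energy at B3LYP-D3(BJ)/def2-SVP; structures are not part of the comparison: reactants and products are the gas-phase ones in both media; reaction energies are ranked with their signs, the more negative being the lower, and not ranked at 1.0 kcal/mol or less apart; a reaction energy is, for both members, the difference between the separate, relaxed molecules of the two sides, left-hand side subtracted from right-hand side. In the gas phase the propyl member shows a reaction energy of -34.1 kcal/mol, the cyclopropyl member one of -34.7 kcal/mol, 0.6 kcal/mol from each other: no lower member is named. Taken in a conductor-like polarizable continuum model of toluene, the reaction energy is -28.6 kcal/mol in the propyl member's case and -30.1 kcal/mol in the cyclopropyl member's: the cyclopropyl member is lower in reaction energy by 1.5 kcal/mol. The cyclopropyl member's reaction energy less the propyl member's equals the energy of an exchange on paper, in which the cyclopropyl member's reaction runs forwards and the propyl member's backwards. Putting the conductor-like model of toluene in place of the gas phase shifts the propyl member's reaction energy by +5.5 kcal/mol and the cyclopropyl member's by +4.6 kcal/mol: the difference goes from -0.6 kcal/mol to -1.5 kcal/mol, a change of 0.9 kcal/mol. The count for this class covers 151 pairs built from 125 reactions: signs aside, the median is 6.0 kcal/mol for a reaction energy's shift and 0.3 kcal/mol for a difference's change, and 0.6 kcal/mol bounds the change in eight pairs out of ten; a lower member is named in the gas phase in 95 pairs; in the conductor-like model of toluene that member stays lower in 93, gives way in none, and the call is too close in 2; the pairs counted for the class include this pair. For a pair of the class that was not counted, the difference in the gas phase is kept as the estimate in the conductor-like model of toluene, with 0.6 kcal/mol either way covering eight cases out of ten; the ranking is kept in 93 of 95 ranked pairs; one reaction energy alone shifts by 6.0 kcal/mol in the median, at least double the 0.3 kcal/mol of a difference; agreement between the two settings is counted; the accuracy of the continuum model is a separate matter. For this pair the rule is off by 0.9 kcal/mol, a miss outside the 0.6 kcal/mol that covers eight pairs in ten; and a ranking is possible in the conductor-like model of toluene (the cyclopropyl member lower) but not in the gas phase.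

How often such an estimate holds was counted on some computed cases of the class; for further cases it may hold less often.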